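We begin with what holds on both sides of the step: the pyrrole core, its two esters and its two indoles all keep their places. Here is the molecule on our board: `c1cc2[c:10](-[c:12]3[c:2]([c:4]([nH][c:9]3C(OC)=O)C(OC)=[O:1])-[c:11]3[c:8]4c([nH][cH:6]3)ccc(Cl)[cH:5]4)[cH:3][nH]c2cc1`. We read the moving part off it: pyrrole carbon C2 carries the chlorinated indole through C2-C11, and that link is the one we watch. No bond forms or breaks: this is a rotation about the bond that joins two aromatic rings, by way of the flat form. Around C2-C11, C8 belongs to a fused ring, C6 bears a hydrogen, C4 bears an acyl carbon and C12 bears an aryl ring. The source of both energies and geometries is OrbMol v2, a neural network potential.

The forecaster began with the two neighbours that the pyrrole sets beside the moving bond, the ester on C4 and the second indole on C12, and with H5 on the other side, which leaned toward the pyrrole and was buttressed by the chlorine beside it. At rest, the forecaster pictured the chlorinated indole well out of the pyrrole plane, held short of a full right angle by some conjugation and by the splayed exterior angles of two five-membered rings. The ester was taken to stay roughly in the pyrrole plane, perhaps with a weak contact between O1 and H6, while the indole on C12 stood strongly turned against its partner. Passing through the flat form, the forecaster reasoned, pushed H5 into the face of the indole on C12 while H6 pressed on the ester. Much relief seemed available, since the neighbouring indole could turn further, the ester could leave the plane, and the ring bonds could splay and bend. The H5 contact was judged the main cost and the H6 contact the lesser one, which led to a moderate barrier, below that of a comparable biaryl with larger rings.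

Now we put the calculation on the board and read the geometry first. The twist about C2-C11 reads 1° in the transition state, against about 45° before the turn and about 45° after the turn. The guess for the twist at the start, 60°, lay about 15° too wide. At the saddle point C4 faces C6 and C12 faces C8. We take the two edges of the passage in turn. On the edge where C4 faces C6, the closest contact at the transition state is O1···H6 at 1.91 Å. Where C12 passes C8, the nearest approach is C10···H5 at 2.25 Å. We keep an eye on the neighbouring indole as well. A turn about C12-C10 comes with the motion. Next we read the hinge itself. C2-C11 is 1.46 Å before the turn, 1.48 Å in the transition structure and 1.47 Å after the turn. The angle C2-C11-C6 passes from 127° before the turn to 122° in the transition structure and to 127° after the turn.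

Then we go to the energies. The measure is gas-phase electronic energy, from the first minimum, except where stated. We find a 10.5 kcal/mol barrier in electronic energy for this passage. The path was traced from a single starting conformer. The guess for the barrier in electronic energy, 15.0 kcal/mol, ended up 4.5 kcal/mol too high. The step ends 1.2 kcal/mol above its start in electronic energy. We also note a return barrier of 9.3 kcal/mol in electronic energy. With thermal terms added, we arrive at 11.3 kcal/mol as the free energy of activation at 298 K (low modes after Grimme). The potential stands in for ωB97M-V/def2-TZVPD. In free energy at 298 K the end lies at 1.0 kcal/mol against the start. Only this passage was computed, not the one that brings C4 past C8.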